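`c1ccc([C:4]#[N+:2][S-:1])cc1.FC(F)(F)C[C:7]#[CH:3]>>FC(F)(F)C[c:7]1[c:4](-c2ccccc2)[n:2][s:1][cH:3]1`

`c1ccc([C:4]#[N+:2][S-:1])cc1.c1ccc(C[C:7]#[CH:3])nc1>>c1ccc(-[c:4]2[n:2][s:1][cH:3][c:7]2Cc2ccccn2)cc1`

The two reactions shown share their class: either one, taken from left to right as drawn, is a 1,3-dipolar cycloaddition of a nitrile sulfide to an alkyne.

One swap separates the two drawings: the trifluoromethyl member carries a trifluoromethyl group at the spot where the 2-pyridyl member carries a 2-pyridyl ring. The left-hand side of each holds two molecules. One is benzonitrile sulfide, the same in both members: a phenyl ring on C4, a triple bond from C4 to N2, and S1 bound to N2, with the positive formal charge on N2 and the negative one on S1. The other is a terminal alkyne, with C3 as the end carbon bearing its hydrogen and C7 as the inner carbon.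

The right-hand side of each is one neutral molecule, built on a five-membered ring of sulfur, nitrogen and three carbons: an isothiazole. Its ring runs S1, N2, C4, C7, C3. In both members, C4-C7 and S1-C3 are the new bonds. No pair of bonded atoms comes apart. C4-N2 and C7-C3, drawn triple on the left, are drawn as ring bonds on the right.

Now the position of the swapped group. On the left, a methylene carbon hangs on alkyne carbon C7, and the group hangs on that methylene. On the right, the methylene hangs on ring carbon C7, and the group again hangs on the methylene, one carbon away from C7.

Only the level changes; the reaction energies stay electronic and in the gas phase; either member's reaction energy is a difference between the separate, relaxed molecules of the two sides: right-hand side less left-hand side; structures are not part of the comparison: reactants and products are those optimised at B3LYP-D3(BJ)/def2-SVP for both levels; two reaction energies within 1.0 kcal/mol of each other are too close to call; otherwise the more negative one is named as the lower.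

The trifluoromethyl member has a reaction energy of -80.6 kcal/mol at B3LYP-D3(BJ)/def2-SVP, the 2-pyridyl member one of -79.0 kcal/mol; the difference comes to 1.6 kcal/mol, and the lower value belongs to the trifluoromethyl member.

At ωB97M-V/def2-TZVP, -86.6 kcal/mol is computed as the reaction energy of the trifluoromethyl member, -85.4 kcal/mol as that of the 2-pyridyl member, so that the trifluoromethyl member lies 1.2 kcal/mol lower.

The difference, the 2-pyridyl member's reaction energy less the trifluoromethyl member's, is what a formal exchange would cost or give: the 2-pyridyl member's reaction forwards together with the trifluoromethyl member's backwards.

Putting ωB97M-V/def2-TZVP in place of B3LYP-D3(BJ)/def2-SVP shifts the trifluoromethyl member's reaction energy by -6.0 kcal/mol and the 2-pyridyl member's by -6.4 kcal/mol; the difference was +1.6 kcal/mol and becomes +1.2 kcal/mol: a change of 0.4 kcal/mol.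

Within the class (434 counted pairs from 325 reactions), a reaction energy shifts by 6.5 kcal/mol in the median, a difference by 0.5 kcal/mol (sizes only); eight in ten differences change by 1.1 kcal/mol at most; 229 pairs can be ranked at B3LYP-D3(BJ)/def2-SVP, and at ωB97M-V/def2-TZVP the ranking is unchanged in 199, reversed in 6 and lost, as too close, in 24; this pair was itself counted for the class.

If a further pair from the class is to be judged, no correction is applied: the difference at B3LYP-D3(BJ)/def2-SVP is taken over at ωB97M-V/def2-TZVP, and eight times out of ten that misses by 1.1 kcal/mol or less; of the 229 ranked pairs the ranking survives in 199; single reaction energies are shifted at least twice as much, 6.5 kcal/mol against 0.5 kcal/mol in the median; the 1.1 kcal/mol reflects how the differences scatter, not how accurate either level is.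

Carried over unchanged, this pair's difference would be off by 0.4 kcal/mol, within the 1.1 kcal/mol allowed; and the trifluoromethyl member keeps the lower reaction energy from B3LYP-D3(BJ)/def2-SVP to ωB97M-V/def2-TZVP.

How often such an estimate holds was counted on some computed cases of the class; for further cases it may hold less often.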